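Both reactants are six-membered lactones, `O=[C:6]1[CH2:1][C:3](c2ccncc2)=[C:2](Cl)[CH2:9][O:8]1` and `O=[C:6]1[CH2:1][C:3](c2cccc(Cl)c2)=[C:2](Cl)[CH2:9][O:8]1`, and they differ in one group: a 4-pyridyl in the first, a 3-chlorophenyl in the second. That group stands on C3, and a chlorine stands on C2 in both. The labelled step of the 4-pyridyl member reads `O=[C:6]1[CH2:1][C:3](c2ccncc2)=[C:2](Cl)[CH2:9][O:8]1>>O=[C:6]=[O:8].Cl[C:2]([C:3](c1ccncc1)=[CH2:1])=[CH2:9]`. Two bonds break, C1-C6 and C9-O8. C1-C3 rises to a double bond, C2-C9 rises to a double bond, O8-C6 rises to a double bond, and C3-C2 drops to a single bond. Carbon dioxide departs, and the remaining fragment is a diene with methylene ends at C1 and C9. The varied group therefore sits on an atom of the shifting double bond, next to C1, one end of a breaking bond.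

What should such a change do, judged from the structures alone? The forecaster reasoned that the aryl group would stay on an alkene carbon from reactant to product. It reasoned that the group's influence would then be only polar. The forecaster pictured the carbon-oxygen bond at C9 loosening first, with some cationic character spread over the four carbons. A donor aryl on C3 should stabilise that charge, and it thought the 4-pyridyl ring the poorer donor of the two. The forecaster expected the 3-chlorophenyl member to have the very slightly lower barrier. It reasoned that the effect would be remote, and that the two barriers should be nearly indistinguishable.

Unless something else is named, an energy here is an electronic energy at ωB97M-V/def2-TZVP on geometries from B3LYP-D3(BJ)/def2-SVP in the gas phase, and a barrier is counted from the reactant at its lowest located minimum. The blind forecast that the two barriers would come out about the same does not hold: the barrier in electronic energy above the reactant at its lowest located minimum at ωB97M-V/def2-TZVP//B3LYP-D3(BJ)/def2-SVP in the gas phase for the 4-pyridyl member, 48.7 kcal/mol, is higher than that for the 3-chlorophenyl member, 45.5 kcal/mol. On the size of the gap, the blind forecast of 0.5 kcal/mol for the gap between the two barriers in electronic energy above the reactant at its lowest located minimum at ωB97M-V/def2-TZVP//B3LYP-D3(BJ)/def2-SVP in the gas phase came out 2.7 kcal/mol too small. Put as a step from one member to the other, the barrier in electronic energy above the reactant at its lowest located minimum at ωB97M-V/def2-TZVP//B3LYP-D3(BJ)/def2-SVP in the gas phase of the 4-pyridyl member lies 3.2 kcal/mol above that of the 3-chlorophenyl member.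

A barrier alone says nothing about the bonds, and those have to be examined one at a time. Bond orders are Wiberg bond orders in the IAO basis and charges are IAO charges, at B3LYP-D3(BJ)/def2-SVP. C1 is bonded to C3, where the group stands. How does C1-C6 compare with its partner C9-O8 in each member? C9-O8 is further along than C1-C6 at the transition state of the 4-pyridyl member. At the transition state of the 3-chlorophenyl member, C1-C6 is less advanced than C9-O8.

How evenly do the two bonds change? The synchronicity at the transition state of the 3-chlorophenyl member, 0.62, is smaller than that at the transition state of the 4-pyridyl member, 0.69. Where on the path does each saddle point stand? The transition state is central in both members. What about overall progress and the charges on the reacting atoms? The two members are about the same in the mean share of their change in bond order that the two breaking bonds have made, the charge on C1, the charge on C9, the charge on O8 and the charge on C6, all at the transition state.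

Where does the step end? The reaction energy in electronic energy between the separate, relaxed molecules of the two sides at ωB97M-V/def2-TZVP//B3LYP-D3(BJ)/def2-SVP in the gas phase for the 3-chlorophenyl member, 1.2 kcal/mol, and that for the 4-pyridyl member, 1.0 kcal/mol, are about the same.

How far does the barrier difference hang on the method? The barrier in electronic energy above the reactant at its lowest located minimum at B3LYP-D3(BJ)/def2-SVP in the gas phase for the 4-pyridyl member, 43.5 kcal/mol, is higher than that for the 3-chlorophenyl member, 39.4 kcal/mol.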